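`COC(=O)[C@H]1[C@H](C(C)=O)[C@@:7]2(C)[N:4]=[N:5][C@@H:2]1[N:9]=[N:6]2`

Start with what hangs on the two bridgeheads. C7 carries a methyl group and C2 carries only a hydrogen. The ring carbon next to C7 bears the acetyl group, and the ring carbon next to C2 bears the methyl ester. C7 is joined to N4 and N6, and C2 is joined to N5 and N9. One azo bridge therefore runs through N4 and N5, a second runs through N6 and N9, and the third bridge is the two-carbon unit with the acetyl and ester groups.

The reaction as drawn is `COC(=O)[C@H]1[C@H](C(C)=O)[C@@:7]2(C)[N:4]=[N:5][C@@H:2]1[N:9]=[N:6]2>>COC(=O)[C@H]1[C@H](C(C)=O)[C:7](C)=[N:4][N:5]=[CH:2]1.[N:9]#[N:6]`.

As drawn, from left to right, this step is a retro-Diels-Alder loss of dinitrogen from the bicyclic adduct of an azine and an alkene.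

C7-N6 and N9-C2 break, and N9 and N6 leave as dinitrogen. C7-N4 and C2-N5 each rise to a double bond, N9-N6 rises to a triple bond, N5-N4 drops to a single bond, and a six-membered ring remains.

From the structures alone, a departing dinitrogen and the conjugation of the new azine should hold the barrier down. The forecaster reasoned that the two breaking bonds were not equivalent. A stretching C7-N6 should put positive or radical character on a tertiary carbon bearing a nitrogen, and that character should be well stabilized. C7-N6 should then lengthen ahead of N9-C2. Both should still break in one passage through a single transition state, so the path should run in one stage. The forecaster judged that transition state central.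

Now the path itself, and two conventions for reading it. Unless something else is named, an energy here is an electronic energy at B3LYP-D3(BJ)/def2-SVP in the gas phase, and a barrier is counted from the minimum at the reactant end of the path. The bond orders are of Wiberg's kind, in the IAO basis and the charges are IAO charges.

The bonds to watch on the way are C7-N6 and N9-C2. At 2% of the stretch of the path in which the bonds change the electronic energy at B3LYP-D3(BJ)/def2-SVP in the gas phase is 1.9 kcal/mol above the minimum at the reactant end of the path, with C7-N6 at 1.55 Å (bond order 0.89), N9-C2 at 1.52 Å (0.92).

Where does the transition state lie? The transition state lies at 30% of the stretch of the path in which the bonds change.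

For the place of the saddle point on the way from bonds intact to bonds broken, the blind forecast that the transition state would be central holds: judged by how far the bond changes have come at the transition state, 42% on average (under 40% early, over 60% late), the transition state is central; the per cent of the stretch says where it lies on the way, which is another measure.

How do C7-N6 and N9-C2 stand at the transition state? At 30% of the stretch of the path in which the bonds change the electronic energy at B3LYP-D3(BJ)/def2-SVP in the gas phase is 9.3 kcal/mol above the minimum at the reactant end of the path, with C7-N6 at 1.83 Å (bond order 0.55), N9-C2 at 1.79 Å (0.58).

How high is the climb? The calculation sets it at a barrier in electronic energy above the minimum at the reactant end of the path at ωB97M-V/def2-TZVP//B3LYP-D3(BJ)/def2-SVP in the gas phase that comes to 12.2 kcal/mol. On the path itself the figure is a barrier in electronic energy above the minimum at the reactant end of the path at B3LYP-D3(BJ)/def2-SVP in the gas phase that comes to 9.3 kcal/mol. The blind forecast of 28.0 kcal/mol for the barrier in electronic energy above the minimum at the reactant end of the path at B3LYP-D3(BJ)/def2-SVP in the gas phase lies 18.7 kcal/mol over the calculated value.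

Do C7-N6 and N9-C2 change one after the other? The blind forecast that C7-N6 would change before N9-C2 along the path does not hold: along the path C7-N6 and N9-C2 change together.

Each bond has its own midpoint: C7-N6 is half changed at 34% of the stretch of the path in which the bonds change, and N9-C2 is half changed at 36% of that stretch. At the transition state, C7-N6 and N9-C2 are about equally far along.

As for the shape of the whole passage, the blind forecast that the path would run in one stage holds: along the path the bonds change in one stage.

Toward the close of the stretch, C7-N6 and N9-C2 are again the bonds to read. At 96% of the stretch of the path in which the bonds change the electronic energy at B3LYP-D3(BJ)/def2-SVP in the gas phase is 19.3 kcal/mol below the minimum at the reactant end of the path, with C7-N6 at 2.44 Å (bond order 0.05), N9-C2 at 2.44 Å (0.06). The point at 96% of that stretch is not the path's end: its energy stands 18.9 kcal/mol above the minimum at the product end of the path. The step as a whole has a reaction energy of -38.2 kcal/mol in electronic energy between the minima at the two ends of the path at B3LYP-D3(BJ)/def2-SVP in the gas phase.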